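In `CC(C)C[C:5]([C:1](C)=[O:4])=[C:9]=[O:7].C[C:3]#[CH:2]>>CC(C)C[c:5]1[c:1](C)[o:4][c:3](C)[cH:2][c:9]1=[O:7]`, the bonds to be made are O4-C3 and C9-C2. The bonds to be broken are single links inside multiple bonds, one each in O4-C1, C5-C9 and C3-C2. No atom departs, so every atom of both reactants ends up in the product.

What does the first reactant bring? C5 carries the isobutyl group and two further carbon neighbours. One neighbour is C1 of the acetyl group, which bears a methyl group and is doubly bonded to O4. The other is C9 of the ketene unit, which has two double bonds, one to C5 and one to O7, and bears no hydrogen.

What does the second reactant bring? Propyne has the triple bond C3-C2, with the methyl group on C3 and the terminal hydrogen on C2. The two ends of the alkyne are different, and the drawn product shows which goes where: O4 joins the methyl end, C3, and C9 joins the hydrogen end, C2.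

What ring results? Walking round the product gives C5, C1, O4, C3, C2, C9 and back to C5, which makes six ring atoms, with O4 the one ring oxygen. O7 stands outside the ring as the carbonyl oxygen on C9. The methyl groups stay on C1 and C3, the two neighbours of O4, and the isobutyl group stays on C5, between C1 and C9.

Where do the double bonds end up? Read with localised bonds, the pyranone ring has its double bonds at C1-C5 and C3-C2. O4-C1 drops to a single bond, and so does C5-C9. C1-C5 rises to a double bond. C3-C2 drops to a double bond.

Energies are electronic, at B3LYP-D3(BJ)/def2-SVP; the barrier is counted from the complex of the two partners; each number in a solvent rests on single points at the gas-phase geometries and is set against the gas phase; 0.5 kcal/mol or less counts as about the same.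

The calculation finds a barrier of 19.8 kcal/mol in the gas phase for this step.

With the conductor-like model, acetonitrile raises the barrier by 1.0 kcal/mol; toluene raises it by 0.5 kcal/mol: the second counts as about the same as in the gas phase.

With SMD, acetonitrile raises the barrier by 1.0 kcal/mol; toluene raises it by 0.1 kcal/mol: the second counts as about the same as in the gas phase.

The conductor-like model and SMD lie within 0.5 kcal/mol of each other in the barrier, for each solvent.

By charge is meant the IAO charge.

The labelled atoms are C1, C5, C9, O4 and O7 of the acylketene and C2 and C3 of propyne: at them O4-C3 and C9-C2 form, O4-C1 and C5-C9 drop to single bonds, C3-C2 drops to a double bond, C1-C5 rises to a double bond, and C9-O7 is drawn double on both sides.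

Signs aside, the labelled atoms bear 0.11 e more charge at the transition state than at the reactant end of the path.

In every 100 steps computed alike whose labelled atoms bear over 0.10 e more charge, signs aside, at the transition state, acetonitrile in the conductor-like model lowers the barrier in 62, raises it in 17 and leaves it about the same in 21: this step belongs to the 17 with the higher barrier; in SMD acetonitrile raises this step's barrier.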